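Look first at what hangs on the reacting atoms in `CC[C:3]#[N+:1][O-:5].C/[CH:6]=[CH:9]/Br>>CC[C:3]1=[N:1][O:5][C@H:6](C)[C@H:9]1Br`. On one side an ethyl group sits on C3, C3 is joined to N1, and N1 carries O5. On the other side the alkene has a methyl group on C6 and a bromine on C9, and these two groups stand trans across the double bond. Each alkene carbon keeps one hydrogen. In the product, C3, N1, O5, C6 and C9 make a five-membered ring, with the ethyl group still on C3, the methyl group on C6 and the bromine on C9. C3-C9 and O5-C6 are the two new bonds, C3-N1 drops from a triple to a double bond, and C9-C6 drops to a single bond. As drawn, from left to right, this step is a 1,3-dipolar cycloaddition of a nitrile oxide to an alkene.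

The forecaster reasoned that both alkene carbons carry a group, and that this should push the barrier above that of a terminal alkene. It reasoned that bromine would pair more naturally with the oxygen end of the dipole, and that putting C3 on C9 would be a weaker match for the frontier orbitals. Both points should raise the barrier a little. The forecaster expected a strongly favourable step, with two pi bonds traded for two sigma bonds and a ring. It expected the methyl group and the bromine on the new ring to trim that gain somewhat.

Now for the climb itself: the level is ωB97M-V/def2-TZVP//B3LYP-D3(BJ)/def2-SVP in the gas phase, the energies are given in electronic energy and a barrier is counted from the separated molecules, unless something else is named. The calculation gives a 13.9 kcal/mol barrier at ωB97M-V/def2-TZVP//B3LYP-D3(BJ)/def2-SVP in the gas phase, in electronic energy, above the separated molecules. The blind forecast of 16.0 kcal/mol for the barrier in electronic energy above the separated molecules at ωB97M-V/def2-TZVP//B3LYP-D3(BJ)/def2-SVP in the gas phase turned out 2.1 kcal/mol too high.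

That count starts from the separated molecules. The two partners can also meet first in a complex, the minimum at the reactant end of the path. Starting there, the climb comes out as a 19.6 kcal/mol barrier at ωB97M-V/def2-TZVP//B3LYP-D3(BJ)/def2-SVP in the gas phase, in electronic energy, above the complex of the two partners. The level that made the geometries has its own gap between these two zeros. Counted from the complex of the two partners the barrier in electronic energy at B3LYP-D3(BJ)/def2-SVP in the gas phase is 7.5 kcal/mol higher than counted from the separated molecules. Keep basis-set superposition in mind: with a double-zeta basis, partners that sit close use each other's basis functions, so the complex and the saddle point both come out a few kcal/mol too low relative to the separated molecules.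

The same geometries can also be rescored at other levels. Side by side, the barrier in electronic energy above the separated molecules in the gas phase, always with the saddle point and the minima on both sides as optimised at B3LYP-D3(BJ)/def2-SVP, comes to 9.4 kcal/mol at B3LYP-D3(BJ)/def2-SVP, 8.3 kcal/mol at B3LYP-D3(BJ)/6-31G(d), 17.1 kcal/mol at M06-2X/def2-TZVP, 9.8 kcal/mol at PBE0-D3(BJ)/def2-SVP and 13.9 kcal/mol at ωB97M-V/def2-TZVP. Now the shifts, one at a time. With B3LYP-D3(BJ)/def2-SVP as the reference, M06-2X/def2-TZVP//B3LYP-D3(BJ)/def2-SVP gives a barrier, counted from the separated molecules, that is 7.7 kcal/mol higher, in electronic energy in the gas phase. In the second case, with B3LYP-D3(BJ)/def2-SVP as the reference, PBE0-D3(BJ)/def2-SVP//B3LYP-D3(BJ)/def2-SVP moves the barrier, counted from the separated molecules, by no more than 0.4 kcal/mol, in electronic energy in the gas phase: the two values count as about the same.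

Where does the step lead? The geometry level gives a reaction energy of -36.6 kcal/mol at B3LYP-D3(BJ)/def2-SVP in the gas phase, in electronic energy, between the minima at the two ends of the path. The path closes with a reaction energy of -43.6 kcal/mol at ωB97M-V/def2-TZVP//B3LYP-D3(BJ)/def2-SVP in the gas phase, in electronic energy, between the minima at the two ends of the path. The step delivers a reaction energy of -50.7 kcal/mol at ωB97M-V/def2-TZVP//B3LYP-D3(BJ)/def2-SVP in the gas phase, in electronic energy, between the separate, relaxed molecules of the two sides. The blind forecast of -42.0 kcal/mol for the reaction energy in electronic energy between the separate, relaxed molecules of the two sides at ωB97M-V/def2-TZVP//B3LYP-D3(BJ)/def2-SVP in the gas phase turned out 8.7 kcal/mol too high.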